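Let us look at what is drawn on the board. On one side we have `CCOc1cccc([C:9]#[N+:2][S-:4])c1`: C9 carries an aryl ring with an ethoxy group on it, and C9 is joined through N2 to S4, which bears the formal negative charge. On the other side stands `[CH:5]#[C:8]Br`, with bromine on C8 and hydrogen on C5. The whole step reads `CCOc1cccc([C:9]#[N+:2][S-:4])c1.Br[C:8]#[CH:5]>>CCOc1cccc(-[c:9]2[n:2][s:4][cH:5][c:8]2Br)c1`. As drawn, from left to right, this step is a 1,3-dipolar cycloaddition of a nitrile sulfide to an alkyne. Two bonds form, C9-C8 and S4-C5. The product has a five-membered ring holding one nitrogen, one sulfur and three carbons.

What should we look for from the structures alone? The forecaster thought the nitrogen-sulfur pi bonding of the dipole poor and the dipole high in energy. It expected a low barrier on those grounds. The forecaster also expected a strongly downhill reaction because two pi systems, one of them weak, would give way to two sigma bonds and an aromatic ring.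

Now we need a number, and a convention for it: unless something else is named, an energy here is an electronic energy at ωB97M-V/def2-TZVP on geometries from B3LYP-D3(BJ)/def2-SVP in the gas phase, and a barrier is counted from the separated molecules. For this step we find a barrier in electronic energy above the separated molecules at ωB97M-V/def2-TZVP//B3LYP-D3(BJ)/def2-SVP in the gas phase that comes to 11.7 kcal/mol. The blind forecast of 14.0 kcal/mol for the barrier in electronic energy above the separated molecules at ωB97M-V/def2-TZVP//B3LYP-D3(BJ)/def2-SVP in the gas phase was 2.3 kcal/mol too high.

We can now walk through the kinds of energy. Zero-point energy is the vibrational energy that a molecule keeps even in its lowest state. With that term included, we arrive at a barrier in electronic energy with zero-point energy above the separated molecules at ωB97M-V/def2-TZVP//B3LYP-D3(BJ)/def2-SVP in the gas phase that comes to 12.2 kcal/mol. Enthalpy gives a barrier in enthalpy above the separated molecules at ωB97M-V/def2-TZVP//B3LYP-D3(BJ)/def2-SVP in the gas phase that comes to 11.8 kcal/mol. Free energy brings a barrier in free energy (harmonic, 1 atm) above the separated molecules at ωB97M-V/def2-TZVP//B3LYP-D3(BJ)/def2-SVP in the gas phase that comes to 23.3 kcal/mol. Changing the treatment of the low modes leaves us with a barrier in free energy (low modes after Grimme, 1 atm) above the separated molecules at ωB97M-V/def2-TZVP//B3LYP-D3(BJ)/def2-SVP in the gas phase that comes to 24.3 kcal/mol. The standard state comes next, and the harmonic treatment there gives a barrier in free energy (harmonic, 1 M) above the separated molecules at ωB97M-V/def2-TZVP//B3LYP-D3(BJ)/def2-SVP in the gas phase that comes to 21.4 kcal/mol. With the low modes treated on that same state, we write down a barrier in free energy (low modes after Grimme, 1 M) above the separated molecules at ωB97M-V/def2-TZVP//B3LYP-D3(BJ)/def2-SVP in the gas phase that comes to 22.4 kcal/mol.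

Let us keep the structures where they are and change the method. On the geometries optimised at B3LYP-D3(BJ)/def2-SVP, the saddle point's and those of the minima on both sides, the barrier in electronic energy above the separated molecules in the gas phase comes to 7.6 kcal/mol at B3LYP-D3(BJ)/def2-SVP, 9.9 kcal/mol at B3LYP-D3(BJ)/def2-TZVP, 12.7 kcal/mol at M06-2X/6-31G(d), 14.1 kcal/mol at M06-2X/def2-TZVP and 11.7 kcal/mol at ωB97M-V/def2-TZVP. Let us take the shifts one at a time. Going from B3LYP-D3(BJ)/def2-SVP to B3LYP-D3(BJ)/def2-TZVP//B3LYP-D3(BJ)/def2-SVP, in electronic energy in the gas phase, raises the barrier, counted from the separated molecules, by 2.3 kcal/mol. Going from B3LYP-D3(BJ)/def2-SVP to M06-2X/6-31G(d)//B3LYP-D3(BJ)/def2-SVP, in electronic energy in the gas phase, raises the barrier, counted from the separated molecules, by 5.1 kcal/mol. Going from B3LYP-D3(BJ)/def2-SVP to M06-2X/def2-TZVP//B3LYP-D3(BJ)/def2-SVP, in electronic energy in the gas phase, raises the barrier, counted from the separated molecules, by 6.5 kcal/mol.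

The continuum solvents come last. Going from the gas phase to a conductor-like polarizable continuum model of acetonitrile at B3LYP-D3(BJ)/def2-SVP, in electronic energy, raises the barrier, counted from the separated molecules, by 2.4 kcal/mol, and going from the gas phase to the SMD (solvation model based on density) continuum model of acetonitrile at B3LYP-D3(BJ)/def2-SVP, in electronic energy, raises the barrier, counted from the separated molecules, by 2.5 kcal/mol. Going from the gas phase to a conductor-like polarizable continuum model of toluene at B3LYP-D3(BJ)/def2-SVP, in electronic energy, raises the barrier, counted from the separated molecules, by 1.2 kcal/mol, and going from the gas phase to the SMD (solvation model based on density) continuum model of toluene at B3LYP-D3(BJ)/def2-SVP, in electronic energy, raises the barrier, counted from the separated molecules, by 2.2 kcal/mol.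

That leaves us with where the step leads. We find a -74.9 kcal/mol reaction energy in electronic energy between the minima at the two ends of the path at B3LYP-D3(BJ)/def2-SVP in the gas phase. We also have a -83.2 kcal/mol reaction energy in electronic energy between the minima at the two ends of the path at ωB97M-V/def2-TZVP//B3LYP-D3(BJ)/def2-SVP in the gas phase. Next comes a -89.7 kcal/mol reaction energy in electronic energy between the separate, relaxed molecules of the two sides at ωB97M-V/def2-TZVP//B3LYP-D3(BJ)/def2-SVP in the gas phase. The blind forecast of -72.0 kcal/mol for the reaction energy in electronic energy between the separate, relaxed molecules of the two sides at ωB97M-V/def2-TZVP//B3LYP-D3(BJ)/def2-SVP in the gas phase was 17.7 kcal/mol too high.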